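The forecaster could see the structures and the bonds that change, and it could see no computed number. The step as drawn is `C[S@:5]([CH2:7][C:9]([N+](=O)[O-])=[CH2:8])=[O:6]>>C[S:5][O:6][CH2:8][C:9]([N+](=O)[O-])=[CH2:7]`. In the reactant, S5 carries a methyl group, the oxygen O6 and the methylene carbon C7. C7 is joined to C9, which bears the nitro group and a double bond to the terminal carbon C8. In the product, O6 stands between S5 and C8, and the nitro group is still on C9. C8-O6 forms and C7-S5 breaks. C9-C7 rises to a double bond, while C8-C9 and S5-O6 each drop to a single bond. The reacting atoms S5, O6, C8, C9 and C7 form a ring of five atoms at the transition state. The step drawn here, read from left to right, is a [2,3]-sigmatropic rearrangement of an allylic sulfoxide or selenoxide (the Mislow-Evans type).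

The forecaster reasoned that the nitro group on C9 would stay conjugated with the alkene on both sides of the step. It expected the breaking of the carbon-sulfur bond to put allyl-anion character onto the three carbons. The forecaster thought that a nitro group on the central carbon should stabilise that distribution modestly. The forecaster argued that the electron-poor C8 would welcome the nucleophilic oxygen. Both effects were expected to lower the barrier slightly against a plain allyl parent. The forecaster judged the exchange of bonds to be nearly thermoneutral, so the transition state should lie roughly midway. The long, soft carbon-sulfur bond was expected to stretch well past its normal length. The forecaster reasoned that the forming carbon-oxygen bond would still be long and yet somewhat advanced because the electron-poor C8 should draw the oxygen in.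

Unless something else is named, an energy here is an electronic energy at ωB97M-V/def2-TZVP on geometries from B3LYP-D3(BJ)/def2-SVP in the gas phase and a barrier is counted from the reactant at its lowest located minimum. The climb from the reactant comes out as a barrier of 21.6 kcal/mol above the reactant at its lowest located minimum, in electronic energy at ωB97M-V/def2-TZVP//B3LYP-D3(BJ)/def2-SVP in the gas phase. The blind forecast of 21.0 kcal/mol for the barrier in electronic energy above the reactant at its lowest located minimum at ωB97M-V/def2-TZVP//B3LYP-D3(BJ)/def2-SVP in the gas phase turned out 0.6 kcal/mol too low, which counts as a hit. The overall balance of the step comes to a 3.2 kcal/mol reaction energy between the reactant and the product, each at its lowest located minimum, in electronic energy at ωB97M-V/def2-TZVP//B3LYP-D3(BJ)/def2-SVP in the gas phase. At this level, the step is more uphill than the nearly thermoneutral exchange that the forecaster expected. Along the path the bonds change in one stage.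

The geometry of the saddle point comes next, beginning with the bond that breaks. The path starts from C7-S5 measuring 1.89 Å at the reactant end of the path, and the optimised structure at the top has C7-S5 measuring 2.30 Å at the transition state. The forecast of 2.30 Å for C7-S5 turned out exactly right, which counts as a hit. Now the bond that forms. The path ends with C8-O6 measuring 1.43 Å at the product end of the path, and the optimised structure at the top has C8-O6 measuring 1.91 Å at the transition state. The forecast of 2.05 Å for C8-O6 turned out 0.14 Å too long, which counts as a hit.

By bond order is meant the Wiberg bond order in the IAO basis, by charge the IAO charge, at B3LYP-D3(BJ)/def2-SVP. The two drawn changes appear as a C8-O6 bond order of 0.47 at the transition state and a C7-S5 bond order of 0.48. Across the three carbons the calculation has a C9-C7 bond order of 1.36 and a C8-C9 bond order of 1.36, and the sulfur-oxygen link shows an S5-O6 bond order of 1.12. On sulfur, the charge goes from 1.04 e on S5 at the reactant end of the path to 0.72 e on S5 at the transition state. On oxygen, it goes from -0.86 e on O6 at the reactant end of the path to -0.66 e on O6 at the transition state. How far has each bond come? C8-O6 has covered 47% of the way to its product bond order, and C7-S5 has covered 40% of the way to its product bond order. The two forming and breaking bonds have made 43% of their change in bond order on average, and the calculation adds a synchronicity of 0.93 at the transition state. The blind forecast that the transition state would be central holds: the transition state is central.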